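`C[Si](C)(C)[C:7]1=[CH:2][S:5][C@H:6]1C>>C[Si](C)(C)/[C:7](=[CH:6]\C)[CH:2]=[S:5]`

`COc1ccc([C:7]2=[CH:2][S:5][C@@H:6]2C)cc1>>COc1ccc(/[C:7]([CH:2]=[S:5])=[CH:6]\C)cc1`

Read from left to right, both reactions drawn here are of one class: each is a four-electron ring opening of a 2H-thiete.

The trimethylsilyl member and the 4-methoxyphenyl member share one skeleton: a four-membered ring of one sulfur atom and three carbon atoms, with one ring double bond. In the labelled drawings, S5 is bonded to C2 and C6, C2 carries a hydrogen and is double-bonded to C7, and C6 carries a hydrogen and a methyl group and is bonded to C7. The bond changes are the same in both reactions. S5-C6 breaks, and no new bond forms between atoms that were apart. S5-C2 rises to a double bond, C7-C6 rises to a double bond, and C2-C7 drops to a single bond. The one group that differs stands on C7: a trimethylsilyl group, bonded through silicon, in the trimethylsilyl member, and a 4-methoxyphenyl group, bonded through a ring carbon, in the 4-methoxyphenyl member. C7 is itself one of the reacting atoms, directly next to C6, the carbon of the bond that breaks; its bond to the group stays a single bond as drawn. Each product is an open-chain thioaldehyde in which C7 carries C2, the varied group and an ethylidene unit of C6 and its methyl group.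

Each structure is optimised at B3LYP-D3(BJ)/def2-SVP, and the harmonic frequencies are computed on it at the same level; the level B3LYP-D3(BJ)/def2-SVP and the gas phase apply to every barrier here; both members' barriers are counted from the reactant at its lowest located minimum; a gap is called only where it is larger than 1.0 kcal/mol; the free energies are for 298.15 K, each molecule taken as an ideal gas at 1 atm.

In electronic energy one finds a barrier of 20.6 kcal/mol for the trimethylsilyl member and of 22.3 kcal/mol for the 4-methoxyphenyl member: the two lie 1.7 kcal/mol apart, and the trimethylsilyl member has the lower barrier.

In free energy the barrier is 19.0 kcal/mol for the trimethylsilyl member and 20.8 kcal/mol for the 4-methoxyphenyl member; between the two lies a gap of 1.8 kcal/mol, the trimethylsilyl member being the lower.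

Between electronic energy and free energy the two barriers move by -1.6 kcal/mol (the trimethylsilyl member) and -1.5 kcal/mol (the 4-methoxyphenyl member); the gap, the 4-methoxyphenyl member's barrier less the trimethylsilyl member's, goes from +1.7 kcal/mol to +1.8 kcal/mol: a move of 0.1 kcal/mol.

For the 123 pairs counted in this class, which 100 reactions make up, by size, the median move is 1.2 kcal/mol for a barrier and 0.2 kcal/mol for a gap, and eight gaps of ten move by 0.5 kcal/mol or less; of the 78 pairs whose gap is called in electronic energy, the order in free energy is the same in 75, the reverse in none and too close to call in 3; this pair is one of those counted.

As for a further pair of this class, the gap in free energy is estimated as the gap in electronic energy, plus or minus 0.5 kcal/mol in eight cases of ten; the barriers themselves move at least twice as far: 1.2 kcal/mol in the median against 0.2 kcal/mol; how true the harmonic treatment is lies outside these numbers.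

Here the gap moves by 0.1 kcal/mol, which is within the allowance of 0.5 kcal/mol; the pair's order holds: the trimethylsilyl member has the lower barrier in electronic energy and in free energy.

How often such an estimate holds was counted on some computed cases of the class; for further cases it may hold less often.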